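`C[Si](C)(C)[C:9]1=[CH:7][C@@H:2](C)[S:5](=O)(=O)[CH2:8]1`

Two bonds have to break here, C2-S5 and C8-S5, and they are the two bonds that tie sulfur S5 to the carbon skeleton. The starting structure, `C[Si](C)(C)[C:9]1=[CH:7][C@@H:2](C)[S:5](=O)(=O)[CH2:8]1`, is a five-membered ring. Going round it, one meets S5, C2, C7, C9 and C8. S5 carries two oxygen atoms, C2 carries a methyl group, C9 carries the trimethylsilyl group, and the double bond of the ring joins C7 and C9. Sulfur leaves with its two oxygens as sulfur dioxide, and the carbon chain has to be rewritten. C2-C7 rises to a double bond, C9-C8 rises to a double bond, and C7-C9 drops to a single bond. The organic product is an open-chain diene with the silyl group on C9 and the methyl group on C2.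

Both paths under discussion share this list of bonds and start from one reactant. They part over the arrangement about C2-C7 in the diene, and they go by the names of their products. The Z-alkene path is `C[Si](C)(C)[C:9]1=[CH:7][C@@H:2](C)[S:5](=O)(=O)[CH2:8]1>>C[Si](C)(C)[C:9](/[CH:7]=[CH:2]\C)=[CH2:8].O=[S:5]=O`, and the E-alkene path is `C[Si](C)(C)[C:9]1=[CH:7][C@@H:2](C)[S:5](=O)(=O)[CH2:8]1>>C[Si](C)(C)[C:9](/[CH:7]=[CH:2]/C)=[CH2:8].O=[S:5]=O`. Three questions are open. How long are the two carbon-sulfur bonds at each transition state? How high is each barrier above the reactant? And in what do the two transition states differ?

Progress along a bond needs a measure, and by bond order is meant the Wiberg bond order in the IAO basis, at B3LYP-D3(BJ)/def2-SVP. Take the Z-alkene path. The optimised structure on this route has lengths of 2.44 Å for C2-S5 and 2.25 Å for C8-S5 at the Z-alkene transition state. The E-alkene path, traced in the same way, comes to a saddle point with lengths of 2.46 Å for C2-S5 and 2.17 Å for C8-S5 at the E-alkene transition state. As for the place of these saddle points along the reaction, the transition state is central in both paths.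

Now the energies. As a convention, unless something else is named, an energy here is an electronic energy at ωB97M-V/def2-TZVP on geometries from B3LYP-D3(BJ)/def2-SVP in the gas phase, and a barrier is counted from the reactant at its lowest located minimum. How high, then, does each path stand above the reactant? For the two paths, from the E-alkene path to the Z-alkene path the barrier in electronic energy above the reactant at its lowest located minimum at ωB97M-V/def2-TZVP//B3LYP-D3(BJ)/def2-SVP in the gas phase goes up by 6.2 kcal/mol, from 33.2 kcal/mol to 39.4 kcal/mol. The E-alkene path is favoured over the Z-alkene path, of the paths computed. Read at the level of the geometries, the barrier in electronic energy above the reactant at its lowest located minimum at B3LYP-D3(BJ)/def2-SVP in the gas phase on the E-alkene path, 18.8 kcal/mol, is lower than that on the Z-alkene path, 23.7 kcal/mol. Both paths end in sulfur dioxide and a diene, and the two sides can be set against each other as separate molecules. For these end points, the reaction energy in electronic energy between the separate, relaxed molecules of the two sides at ωB97M-V/def2-TZVP//B3LYP-D3(BJ)/def2-SVP in the gas phase on the Z-alkene path, 22.3 kcal/mol, is higher than that on the E-alkene path, 20.0 kcal/mol.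

Which features of the saddle points differ between the two paths? The two paths are about the same in the C2-S5 distance and the mean share of their change in bond order that the two breaking bonds have made, all at the transition state. The contrast stands at the other carbon-sulfur bond, where C8-S5 at the Z-alkene transition state, 2.25 Å, is longer than that bond at the E-alkene transition state, 2.17 Å. The synchronicity of the two bond breakings gives a second contrast, and the synchronicity at the Z-alkene transition state, 0.91, is larger than that at the E-alkene transition state, 0.85. Does the barrier go along with the C8-S5 distance at the transition state in this pair?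

In this pair the lower barrier in electronic energy above the reactant at its lowest located minimum at ωB97M-V/def2-TZVP//B3LYP-D3(BJ)/def2-SVP in the gas phase goes with the shorter C8-S5 distance at the transition state.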